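The bonds to be made and broken are named by the atom labels of `C[CH:8]=[N+:7]=[N-:1].C/[CH:6]=[N:4]/C>>C[C@@H:8]1[N:7]=[N:1][N:4](C)[C@@H:6]1C`: C8-C6 and N1-N4 are the new ones.

The step drawn here, read from left to right, is a 1,3-dipolar cycloaddition of a diazo compound to an imine.

On the left stands diazoethane, `C[CH:8]=[N+:7]=[N-:1]`, a chain of C8, N7 and N1 in which C8 carries a methyl group and one hydrogen, N7 the formal positive charge and N1 the formal negative charge. Its partner, `C/[CH:6]=[N:4]/C`, is an imine: C6 carries a methyl group and one hydrogen, and N4 carries a methyl group. On the right stands a neutral triazoline, `C[C@@H:8]1[N:7]=[N:1][N:4](C)[C@@H:6]1C`, a five-membered ring of C8, N7, N1, N4 and C6. No bond is lost outright: C8-N7 drops to a single bond, and C6-N4 drops to a single bond. The ring's one double bond joins N7 and N1. C8 and C6 are stereocentres in the product, each with its configuration drawn.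

Reaction energies are differences between the separate, relaxed molecules of the two sides; the energies are electronic, in the gas phase; both levels are run on one set of geometries, from B3LYP-D3(BJ)/def2-SVP. The reaction energy of this step is -20.0 kcal/mol at B3LYP/def2-SVP, -27.0 kcal/mol at B3LYP-D3(BJ)/def2-SVP: the reaction energy shifts by -7.0 kcal/mol. Within the class, over 68 counted steps, the shift has its median at -7.8 kcal/mol; -9.2 kcal/mol to -6.0 kcal/mol holds eight of ten; this step, one of those counted, lies inside that span. For a further step in this class, take 7.8 kcal/mol off the value at B3LYP/def2-SVP, and the result estimates that step's reaction energy at B3LYP-D3(BJ)/def2-SVP; 1.8 kcal/mol is the margin, as far as that span reaches from the median; that margin is on the change of level alone. This step by the rule: -20.0 kcal/mol less 7.8 kcal/mol comes to -27.8 kcal/mol; the value computed at B3LYP-D3(BJ)/def2-SVP is -27.0 kcal/mol, a gap of 0.8 kcal/mol, inside the margin.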